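`N#CC[N:8]=[N+:9]=[N-:5].COC[C:1]1=[CH:2]CCC1`

Let us look at the board. A cyanomethyl group sits on N8 of the azide, a methoxymethyl group sits on C1 of the five-membered ring alkene, and C2 carries one hydrogen. We draw the step as `N#CC[N:8]=[N+:9]=[N-:5].COC[C:1]1=[CH:2]CCC1>>COC[C@:1]12CCC[C@H:2]1[N:5]=[N:9][N:8]2CC#N`.

As drawn, from left to right, this step is a 1,3-dipolar cycloaddition of an azide to an alkene.

Two bonds form, N8-C1 and N5-C2, and C1-C2 and N8-N9 each drop to a single bond. The forecaster reasoned that the cyanomethyl group on N8 should improve the match with the alkene and trim the barrier. It expected the quaternary carbon forming at C1 to make the approach there harder. The forecaster concluded that these effects should largely cancel and leave a barrier in the range of azide additions to simple alkenes. The forecaster reasoned that trading one pi bond of the alkene and one of the azide for two sigma bonds should release energy. It expected relief in the carbocycle to add a little, and it expected the quaternary carbon and the fused rings to cost some back.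

Now we need numbers, and we fix the setting, unless another is named: electronic energy, ωB97M-V/def2-TZVP//B3LYP-D3(BJ)/def2-SVP, the gas phase, with a barrier measured from the separated molecules. The calculation arrives at a 12.2 kcal/mol barrier at ωB97M-V/def2-TZVP//B3LYP-D3(BJ)/def2-SVP in the gas phase, in electronic energy, above the separated molecules. Concerning the climb, the blind forecast of 21.0 kcal/mol for the barrier in electronic energy above the separated molecules at ωB97M-V/def2-TZVP//B3LYP-D3(BJ)/def2-SVP in the gas phase turned out 8.8 kcal/mol too high.

Let us walk through the kinds of energy at this saddle point. Zero-point energy is the vibrational energy a molecule keeps even in its lowest vibrational state. With that term in place we reach a 13.6 kcal/mol barrier at ωB97M-V/def2-TZVP//B3LYP-D3(BJ)/def2-SVP in the gas phase, in electronic energy with zero-point energy, above the separated molecules. Enthalpy brings us to a 12.8 kcal/mol barrier at ωB97M-V/def2-TZVP//B3LYP-D3(BJ)/def2-SVP in the gas phase, in enthalpy, above the separated molecules. Free energy in its harmonic form gives a 28.0 kcal/mol barrier at ωB97M-V/def2-TZVP//B3LYP-D3(BJ)/def2-SVP in the gas phase, in free energy (harmonic, 1 atm), above the separated molecules. The low modes come next, with a 28.0 kcal/mol barrier at ωB97M-V/def2-TZVP//B3LYP-D3(BJ)/def2-SVP in the gas phase, in free energy (low modes after Grimme, 1 atm), above the separated molecules. The change of standard state brings us to a 26.1 kcal/mol barrier at ωB97M-V/def2-TZVP//B3LYP-D3(BJ)/def2-SVP in the gas phase, in free energy (harmonic, 1 M), above the separated molecules, and treating the low modes there leaves us with a 26.1 kcal/mol barrier at ωB97M-V/def2-TZVP//B3LYP-D3(BJ)/def2-SVP in the gas phase, in free energy (low modes after Grimme, 1 M), above the separated molecules.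

Now we hold the geometries fixed and turn to the level. With the saddle point and the minima on both sides kept as optimised at B3LYP-D3(BJ)/def2-SVP, the barrier in electronic energy above the separated molecules in the gas phase comes to 4.5 kcal/mol at B3LYP-D3(BJ)/def2-SVP, 14.6 kcal/mol at M06-2X/def2-TZVP, 10.4 kcal/mol at PBE0-D3(BJ)/def2-TZVP, 11.0 kcal/mol at ωB97X-D/6-311+G(d,p) and 12.2 kcal/mol at ωB97M-V/def2-TZVP. Taking the shifts one at a time, with B3LYP-D3(BJ)/def2-SVP as the reference, M06-2X/def2-TZVP//B3LYP-D3(BJ)/def2-SVP gives a barrier, counted from the separated molecules, that is 10.1 kcal/mol higher, in electronic energy in the gas phase. Next along the board, with B3LYP-D3(BJ)/def2-SVP as the reference, PBE0-D3(BJ)/def2-TZVP//B3LYP-D3(BJ)/def2-SVP gives a barrier, counted from the separated molecules, that is 5.9 kcal/mol higher, in electronic energy in the gas phase. For the remaining one, with B3LYP-D3(BJ)/def2-SVP as the reference, ωB97X-D/6-311+G(d,p)//B3LYP-D3(BJ)/def2-SVP gives a barrier, counted from the separated molecules, that is 6.5 kcal/mol higher, in electronic energy in the gas phase.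

Last come the continuum models. For one solvent, the barrier, counted from the separated molecules, rises by 3.1 kcal/mol on the way from the gas phase into a conductor-like polarizable continuum model of acetonitrile, at B3LYP-D3(BJ)/def2-SVP, in electronic energy, and the barrier, counted from the separated molecules, rises by 1.9 kcal/mol on the way from the gas phase into the SMD (solvation model based on density) continuum model of acetonitrile, at B3LYP-D3(BJ)/def2-SVP, in electronic energy. For the other, the barrier, counted from the separated molecules, rises by 1.7 kcal/mol on the way from the gas phase into a conductor-like polarizable continuum model of toluene, at B3LYP-D3(BJ)/def2-SVP, in electronic energy, and the barrier, counted from the separated molecules, moves by 0.6 kcal/mol on the way from the gas phase into the SMD (solvation model based on density) continuum model of toluene, at B3LYP-D3(BJ)/def2-SVP, in electronic energy: the two values count as about the same.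

Where does the step lead? The step has a -31.4 kcal/mol reaction energy at ωB97M-V/def2-TZVP//B3LYP-D3(BJ)/def2-SVP in the gas phase, in electronic energy, between the minima at the two ends of the path. We also note a -26.7 kcal/mol reaction energy at B3LYP-D3(BJ)/def2-SVP in the gas phase, in electronic energy, between the minima at the two ends of the path. We finish on a -40.1 kcal/mol reaction energy at ωB97M-V/def2-TZVP//B3LYP-D3(BJ)/def2-SVP in the gas phase, in electronic energy, between the separate, relaxed molecules of the two sides. The blind forecast of -30.0 kcal/mol for the reaction energy in electronic energy between the separate, relaxed molecules of the two sides at ωB97M-V/def2-TZVP//B3LYP-D3(BJ)/def2-SVP in the gas phase turned out 10.1 kcal/mol too high.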